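The question is where the step `CC/[CH:7]=[N+:1](/C)[CH2-:5].c1cncc([C:2]#[CH:4])c1>>CC[C@@H:7]1[N:1](C)[CH2:5][C:2](c2cccnc2)=[CH:4]1` stands within its class, and what margin is to be kept on a further step of that class. On the ylide `[CH2-:5]/[N+:1](C)=[CH:7]\CC`, an ethyl group and one hydrogen sit on C7, a methyl group sits on N1, and C5 is a methylene end; on the alkyne `[CH:4]#[C:2]c1cccnc1`, a pyridine ring sits on C2, joined through its carbon meta to the ring nitrogen, and C4 is the terminal carbon with one hydrogen. The step drawn here, read from left to right, is a 1,3-dipolar cycloaddition of an azomethine ylide to an alkyne. As drawn, the ylide has a formal positive charge on N1 and a formal negative charge on C5, with a double bond C7-N1 and a single bond C5-N1. The three atoms C7, N1 and C5 are the unit that adds across the triple bond C4-C2. On the product side, two bonds form: C7-C4 and C5-C2. C7-N1 drops to a single bond, C4-C2 is drawn double in place of triple, and no bond breaks. The product `CC[C@H:7]1[CH:4]=[C:2](c2cccnc2)[CH2:5][N:1]1C` is a five-membered ring with one nitrogen and one carbon-carbon double bond, and it bears no formal charge. Its C7 is bonded to hydrogen, the ethyl group, N1 and C4, and is drawn with one configuration. The comparison is of electronic energies in the gas phase; one set of geometries, optimised at B3LYP-D3(BJ)/def2-SVP, serves both levels; by reaction energy is meant the difference between the separate, relaxed molecules of the two sides. From B3LYP-D3(BJ)/def2-SVP to B3LYP-D3(BJ)/def2-TZVP this step's reaction energy goes from -85.8 kcal/mol to -77.3 kcal/mol; the shift is +8.5 kcal/mol. Within the class, over 482 counted steps, shifts run from +5.8 kcal/mol to +8.2 kcal/mol in eight cases of ten, with a median of +7.2 kcal/mol; this step is among those counted and lies over that span. For a further step in this class, add 7.2 kcal/mol to its reaction energy at B3LYP-D3(BJ)/def2-SVP to estimate the one at B3LYP-D3(BJ)/def2-TZVP, give or take 1.4 kcal/mol, as far as that span reaches from the median; such a margin covers the move from one level to the other and says nothing of the error left at the second. Applied to this step, the rule turns -85.8 kcal/mol into -78.6 kcal/mol (plus 7.2 kcal/mol); the value computed at B3LYP-D3(BJ)/def2-TZVP is -77.3 kcal/mol; the difference, 1.3 kcal/mol, is inside the margin; since the margin is the span's longer side, a step beyond the end nearer the median can still lie inside it.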